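`C[C@@:1]1(C(F)F)[CH:3]=[CH:5][O:7]1>>C/[C:1](C(F)F)=[CH:3]/[CH:5]=[O:7]`

`C[C@:1]1(CC#N)[CH:3]=[CH:5][O:7]1>>C/[C:1](CC#N)=[CH:3]/[CH:5]=[O:7]`

Each of the two reactions drawn here, read from left to right, is a four-electron ring opening of a 2H-oxete.

The one change between the two drawings is the group on C1: the difluoromethyl member carries a carbon with two fluorines and one hydrogen there, and the cyanomethyl member carries a methylene bearing a cyano group. Each starting molecule is a four-membered ring of C1, C3, C5 and O7, with a double bond between C3 and C5. C1 is the saturated ring carbon, and it also holds a methyl group. In both reactions one bond breaks, O7-C1, and the ring opens. C3-C1 rises to a double bond, O7-C5 rises to a double bond, and C5-C3 drops to a single bond. The changed group sits directly on C1, the atom whose bond to O7 breaks. Each product is an open-chain unsaturated aldehyde, with C5 as the aldehyde carbon and the methyl and the changed group on the alkene carbon C1.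

Both levels are asked on one set of geometries, optimised at B3LYP-D3(BJ)/def2-SVP; which barrier is the lower is said only for gaps over 1.0 kcal/mol; the numbers compared are electronic energies in the gas phase; both members' barriers are counted from the reactant at its lowest located minimum.

At B3LYP-D3(BJ)/def2-SVP one finds a barrier of 24.8 kcal/mol for the difluoromethyl member and of 25.8 kcal/mol for the cyanomethyl member, a gap of 1.0 kcal/mol: too close to call.

At B3LYP-D3(BJ)/def2-TZVP, the difluoromethyl member has a barrier of 22.6 kcal/mol and the cyanomethyl member one of 23.8 kcal/mol; the gap is 1.2 kcal/mol, and the lower barrier is the difluoromethyl member's.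

The difluoromethyl member's barrier moves by -2.2 kcal/mol from B3LYP-D3(BJ)/def2-SVP to B3LYP-D3(BJ)/def2-TZVP, the cyanomethyl member's by -2.0 kcal/mol: the gap (the cyanomethyl member's barrier less the difluoromethyl member's) goes from +1.0 kcal/mol to +1.2 kcal/mol and so moves by 0.2 kcal/mol.

For the 368 pairs counted in this class, which 264 reactions make up, a single barrier moves by a median of 1.8 kcal/mol, the gap of a pair by a median of 0.3 kcal/mol, signs left aside; eight of ten gaps keep within 0.6 kcal/mol; of the 296 pairs whose gap is called at B3LYP-D3(BJ)/def2-SVP, the order is kept at B3LYP-D3(BJ)/def2-TZVP by 291, turned round by none and too close to call for 5; this pair is one of those counted.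

Where a further pair of the class comes in, take the gap at B3LYP-D3(BJ)/def2-SVP as the estimate of the gap at B3LYP-D3(BJ)/def2-TZVP, usually to within 0.6 kcal/mol; a barrier by itself moves by 1.8 kcal/mol in the median, at least twice as far as a gap (0.3 kcal/mol); these numbers leave aside how near either level comes to the truth.

This pair's own move of the gap, 0.2 kcal/mol, lies within the 0.6 kcal/mol of eight in ten; at B3LYP-D3(BJ)/def2-SVP the two are too close to call; at B3LYP-D3(BJ)/def2-TZVP the difluoromethyl member has the lower barrier.

How often such an estimate holds was counted on some computed cases of the class; for further cases it may hold less often.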